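The case is drawn as `C[Si](C)(C)O[C:4]([CH:9]=[CH2:5])=[CH2:2].N#C[C:3]#[CH:7]>>C[Si](C)(C)O[C:4]1=[CH:9][CH2:5][C:3](C#N)=[CH:7][CH2:2]1`. In the left-hand molecule a silyloxy group sits on C4, with C9 and C2 as its two carbon neighbours, and C2 and C5 are the methylene ends of the unit. In the alkyne a cyano group sits on C3, while C7 carries a hydrogen. As drawn, from left to right, this step is a Diels-Alder reaction with an alkyne as the dienophile. Two bonds form, C5-C3 and C2-C7, and the product holds a ring of six atoms. In that ring C9-C4 rises to a double bond, while C5-C9 and C4-C2 drop to single bonds and C3-C7 drops from a triple to a double bond.

How high should the climb to that ring be? The forecaster reasoned that the silyloxy group would make the diene a good donor. It reasoned that the cyano group would lower the empty orbital of the alkyne. The forecaster argued that this match of polarities should bring the barrier below that of an unactivated pair, and it judged that the match should make up for the cost of an alkyne dienophile and of reaching the s-cis form. The forecaster also reasoned that trading pi bonds for sigma bonds should release energy, and it expected the substituents on the two ring double bonds to stabilise the product further.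

Unless something else is named, barriers are counted from the separated molecules and given in electronic energy, in the gas phase, at ωB97M-V/def2-TZVP//B3LYP-D3(BJ)/def2-SVP. Starting from the two free partners, the calculation arrives at a 20.0 kcal/mol barrier in electronic energy above the separated molecules at ωB97M-V/def2-TZVP//B3LYP-D3(BJ)/def2-SVP in the gas phase. On this climb, the blind forecast of 15.0 kcal/mol for the barrier in electronic energy above the separated molecules at ωB97M-V/def2-TZVP//B3LYP-D3(BJ)/def2-SVP in the gas phase turned out 5.0 kcal/mol too low.

Zero-point energy is the vibrational energy that a molecule keeps even at absolute zero. With that term the saddle point stands at a 20.9 kcal/mol barrier in electronic energy with zero-point energy above the separated molecules at ωB97M-V/def2-TZVP//B3LYP-D3(BJ)/def2-SVP in the gas phase. Enthalpy comes next, with a 20.3 kcal/mol barrier in enthalpy above the separated molecules at ωB97M-V/def2-TZVP//B3LYP-D3(BJ)/def2-SVP in the gas phase. The step to free energy brings a 32.1 kcal/mol barrier in free energy (harmonic, 1 atm) above the separated molecules at ωB97M-V/def2-TZVP//B3LYP-D3(BJ)/def2-SVP in the gas phase. The treatment of the low modes then gives a 32.7 kcal/mol barrier in free energy (low modes after Grimme, 1 atm) above the separated molecules at ωB97M-V/def2-TZVP//B3LYP-D3(BJ)/def2-SVP in the gas phase. Back in the harmonic treatment, a change of standard state brings a 30.2 kcal/mol barrier in free energy (harmonic, 1 M) above the separated molecules at ωB97M-V/def2-TZVP//B3LYP-D3(BJ)/def2-SVP in the gas phase. With both changes in place the count stands at a 30.8 kcal/mol barrier in free energy (low modes after Grimme, 1 M) above the separated molecules at ωB97M-V/def2-TZVP//B3LYP-D3(BJ)/def2-SVP in the gas phase.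

The count may also start from the complex, the minimum at the reactant end of the path. From that minimum the calculation has a 20.2 kcal/mol barrier in electronic energy above the complex of the two partners at ωB97M-V/def2-TZVP//B3LYP-D3(BJ)/def2-SVP in the gas phase. The same start carries a 22.9 kcal/mol barrier in free energy (harmonic, 1 atm) above the complex of the two partners at ωB97M-V/def2-TZVP//B3LYP-D3(BJ)/def2-SVP in the gas phase. Counted from the complex of the two partners the barrier in electronic energy at B3LYP-D3(BJ)/def2-SVP in the gas phase is 1.1 kcal/mol higher than counted from the separated molecules. The depth of the complex is no sharp number here: in a double-zeta basis close partners borrow each other's basis functions, and that lowers both the complex and the transition state by a few kcal/mol against the separated molecules.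

Where does the step lead? The path ends with a reaction energy of -68.3 kcal/mol in electronic energy between the minima at the two ends of the path at ωB97M-V/def2-TZVP//B3LYP-D3(BJ)/def2-SVP in the gas phase. The same pair of minima has a reaction energy of -67.7 kcal/mol in electronic energy between the minima at the two ends of the path at B3LYP-D3(BJ)/def2-SVP in the gas phase. The two sides show a reaction energy of -68.5 kcal/mol in electronic energy between the separate, relaxed molecules of the two sides at ωB97M-V/def2-TZVP//B3LYP-D3(BJ)/def2-SVP in the gas phase. The blind forecast of -46.0 kcal/mol for the reaction energy in electronic energy between the separate, relaxed molecules of the two sides at ωB97M-V/def2-TZVP//B3LYP-D3(BJ)/def2-SVP in the gas phase turned out 22.5 kcal/mol too high.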